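Faced with `c1c2c(ccc1)c(/C=c1/c(=O)[nH]c(=C)c(=O)[nH]1)c([nH]2)C([CH:6]=[CH2:1])(C)C.[C:4](#[N+:5][O-:7])c1ccc(cc1)F>>c12ccccc1[nH]c(C(C)(C)[C@@H:6]1[O:7][N:5]=[C:4]([CH2:1]1)c1ccc(F)cc1)c2/C=c1\[nH]c(=O)c([nH]c1=O)=C`, the forecaster thought that both new bonds would close in a single act. This is a cycloaddition of a nitrile oxide to a terminal alkene. The forecaster reasoned that C4 would attack the terminal carbon C1 and that O7 would close onto the internal carbon C6. It thought that carbon-carbon bonding should be more advanced than carbon-oxygen bonding at the transition state, and that this imbalance should be somewhat enhanced here. It argued that the neighbouring quaternary centre should hinder the approach of O7 to C6. It reasoned that C1 should be the more exposed carbon and should have the larger orbital coefficient. The forecaster expected C6-O7 to be noticeably longer than C1-C4 in the transition structure. It reasoned that oxygen was smaller than carbon and that a longer distance to it would signal a less advanced bond.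

For the barrier, the forecaster judged the alkene to be unactivated and cut off from the conjugated indole and diketopiperazine system by the quaternary carbon. That large system was expected to offer no electronic help. The forecaster thought that the barrier would be paid for in bending the dipole and pyramidalising the alkene carbons. It reasoned that the gem-dimethyl group should push the barrier up slightly. It reasoned that attractive contact between the aryl ring and the substrate should pull the barrier down, and that attraction between the dipole oxygen and nearby polar hydrogens should do likewise. It assumed that an electronic energy would carry no thermal or entropic penalty.

OrbMol v2 (a neural network potential) provided the energies and structures. The potential approximates ωB97M-V with def2-TZVPD. A small network trained on similar steps at the potential's target DFT level corrected geometries and energies alike. In this discussion, gas-phase electronic energy is meant, counted from the separate molecules. For this cycloaddition the calculation yields an activation barrier of 11.1 kcal/mol. The blind forecast of 12.0 kcal/mol for the barrier proved 0.9 kcal/mol too high. The step also carries a -53.0 kcal/mol reaction energy between the separated, relaxed molecules of the two sides. One initial conformer lies behind the barrier.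

The drawing has C1-C6 double and C4-N5 triple in the reactants, and C1-C6 single and C4-N5 double in the product. To put numbers on the bonds at the transition state, bond orders (Wiberg) and charges are those of GFN2-xTB. The computed structure has a C1-C6 bond order of 1.70 at the saddle, with a C4-N5 bond order of 2.07 and an N5-O7 bond order of 1.38. The two new bonds show a C1-C4 bond order of 0.25 and a C6-O7 bond order of 0.17.

Now the distances. The product side has C1-C4 of length 1.50 Å at the product end of the path and C6-O7 measuring 1.45 Å at the path's product end. Back at the saddle point, the optimised structure has C1-C4 of length 2.20 Å at the saddle. The forecast of 2.24 Å for C1-C4 turned out 0.04 Å too long. The other new bond appears with C6-O7 measuring 2.32 Å at the saddle point. The guess of 2.42 Å for C6-O7 turned out 0.10 Å too long.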